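`[CH2:7]=[N+:8]=[N-:9].CC(C)[C:2]#[CH:1]>>CC(C)[C:2]1=[CH:1][N:9]=[N:8][CH2:7]1`

`[CH2:7]=[N+:8]=[N-:9].C[Si](C)(C)C[C:2]#[CH:1]>>C[Si](C)(C)C[C:2]1=[CH:1][N:9]=[N:8][CH2:7]1`

Read from left to right, both reactions drawn here are of one class: each is a 1,3-dipolar cycloaddition of a diazo compound to an alkyne.

Both reactions start from the same diazomethane and a terminal alkyne, and the reacting atoms carry the same labels in each. In diazomethane, the methylene carbon C7 is bonded to N8, and N8 is bonded to the terminal nitrogen N9; N8 carries the positive formal charge and N9 the negative one. In the alkyne, C1 is the terminal carbon, with one hydrogen, and C2 is the internal carbon, triply bonded to C1. Two bonds form in each reaction: C7-C2 and N9-C1. C7-N8 drops to a single bond. C2-C1, triple in the alkyne, is a double bond in the product. No atom leaves either molecule. The one group that is changed sits directly on C2, an atom that receives a new bond. In the isopropyl member, C2 bears an isopropyl group, bonded through the carbon that carries both methyl groups. In the (trimethylsilyl)methyl member, C2 bears a methylene carbon, and this carbon is bonded to a silicon atom with three methyl groups. Each product is a neutral five-membered ring of the atoms C2, C1, N9, N8 and C7, with the changed group on C2.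

One set of geometries, from B3LYP-D3(BJ)/def2-SVP, serves both levels; the kind of energy and the medium stay the same throughout: electronic energy, in the gas phase; no lower barrier is named where the two lie within 1.0 kcal/mol; the two barriers have one kind of zero: the separated molecules. The isopropyl member comes to a barrier of 20.4 kcal/mol at B3LYP/def2-SVP, the (trimethylsilyl)methyl member to one of 21.7 kcal/mol; the gap is 1.3 kcal/mol, and the lower barrier is the isopropyl member's. At B3LYP-D3(BJ)/def2-SVP the barrier is 14.9 kcal/mol for the isopropyl member and 15.4 kcal/mol for the (trimethylsilyl)methyl member; the gap, 0.5 kcal/mol, is too close to call. From B3LYP/def2-SVP to B3LYP-D3(BJ)/def2-SVP the isopropyl member's barrier moves by -5.5 kcal/mol and the (trimethylsilyl)methyl member's by -6.3 kcal/mol; the (trimethylsilyl)methyl member's barrier less the isopropyl member's makes a gap of +1.3 kcal/mol before the change and of +0.5 kcal/mol after, a move of 0.8 kcal/mol. For the 327 pairs counted in this class, which 313 reactions make up, the sizes of the moves have these medians: 6.9 kcal/mol for a barrier, 0.7 kcal/mol for a gap; for eight of ten gaps the move is 1.8 kcal/mol or less; where the gap is called at B3LYP/def2-SVP, in 238 pairs, the order holds at B3LYP-D3(BJ)/def2-SVP in 184, turns in 11 and is too close to call in 43; this pair is among those counted. For a further pair of this class, the estimate of the gap at B3LYP-D3(BJ)/def2-SVP is the gap at B3LYP/def2-SVP, to within 1.8 kcal/mol in eight cases of ten; against a gap's 0.7 kcal/mol, a barrier's own median move is 6.9 kcal/mol: twice as much or more; these numbers are on the change of level alone, not on how true either level is. For this pair the gap's move is 0.8 kcal/mol: within the 1.8 kcal/mol of eight in ten; the isopropyl member has the lower barrier at B3LYP/def2-SVP; at B3LYP-D3(BJ)/def2-SVP the two are too close to call.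

How often such an estimate holds was counted on some computed cases of the class; for further cases it may hold less often.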